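`CC(C)/[N:5]=[CH:4]/[C:2](C(F)(F)F)=[N+:3]=[N-:9]`

Let us start at the board with what sits on the atoms that matter. N5 carries an isopropyl group and is drawn with a double bond to C4, and C4 bears one hydrogen. C2, the next atom along, carries the trifluoromethyl group and the diazo unit. That unit runs N3 then N9, with the positive formal charge on N3 and the negative one on N9. So we have an open chain that runs N5, C4, C2, N3, N9, with the isopropyl group at one end and a bare terminal nitrogen at the other. Here is the step as drawn: `CC(C)/[N:5]=[CH:4]/[C:2](C(F)(F)F)=[N+:3]=[N-:9]>>CC(C)[n:5]1[cH:4][c:2](C(F)(F)F)[n:3][n:9]1`.

As drawn, from left to right, this step is a ring closure of an alpha-diazoimine to a 1,2,3-triazole.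

Reading the two sides against each other, we find one new bond, N5-N9, which joins the two ends of that chain. Nothing is drawn as breaking. The isopropyl group stays on N5, the hydrogen on C4 and the trifluoromethyl group on C2. The molecule on the right is a five-membered ring and carries no formal charges. If we write it with localised bonds, C4-C2 rises to a double bond, and N5-C4 and C2-N3 each drop to a single bond.

Two conventions go up in the corner of the board. The setting, unless another is named: electronic energy, B3LYP-D3(BJ)/def2-SVP, the gas phase, with a barrier measured from the minimum at the reactant end of the path. Charges are IAO charges and bond orders are Wiberg bond orders in the IAO basis.

Now we walk along the path. Where does the transition state lie? The transition state comes at 26% of the stretch of the path in which the bonds change. The atoms to watch there are N5 and N9. 26% of the way along the stretch of the path in which the bonds change, the electronic energy at B3LYP-D3(BJ)/def2-SVP in the gas phase lies 5.2 kcal/mol above the minimum at the reactant end of the path; N5-N9 measures 2.38 Å (bond order 0.26).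

How high is the climb to it? The calculation gives a 5.2 kcal/mol barrier at B3LYP-D3(BJ)/def2-SVP in the gas phase, in electronic energy, above the minimum at the reactant end of the path, and beside it stands a 7.5 kcal/mol barrier at ωB97M-V/def2-TZVP//B3LYP-D3(BJ)/def2-SVP in the gas phase, in electronic energy, above the minimum at the reactant end of the path.

How far has the bond change come at that saddle point? Judged by how far the bond change has come at the transition state, 17% (under 40% early, over 60% late), the transition state is early; the per cent of the stretch says where it lies on the way, which is another measure. The path has a single stage.

Where along the stretch does N5-N9 stand at the midpoint of its change? N5-N9 is half changed at 63% of the stretch of the path in which the bonds change.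

We look at N5-N9 once more. 97% of the way along the stretch of the path in which the bonds change, the electronic energy at B3LYP-D3(BJ)/def2-SVP in the gas phase lies 16.5 kcal/mol below the minimum at the reactant end of the path; N5-N9 measures 1.45 Å (bond order 1.15). The point at 97% of that stretch is not the path's end: its energy stands 9.4 kcal/mol above the minimum at the product end of the path. The step carries a reaction energy of -25.9 kcal/mol at B3LYP-D3(BJ)/def2-SVP in the gas phase, in electronic energy, between the minima at the two ends of the path.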